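`FC(F)(F)[C:2](=[CH:6]/[CH3:5])/[CH:4]=[CH:3]/F`

I need one bond made and one broken: H5-C3 forms and H5-C5 breaks, in `FC(F)(F)[C:2](=[CH:6]/[CH3:5])/[CH:4]=[CH:3]/F>>FC(F)(F)/[C:2]([CH:6]=[CH2:5])=[CH:4]/[CH2:3]F`. H5 starts on the methyl carbon C5 and ends on C3, the carbon that bears the fluorine. The double bonds have to shift with it. C5-C6 rises to a double bond and C6-C2 drops to a single bond. C2-C4 rises to a double bond and C4-C3 drops to a single bond. The trifluoromethyl group stays on C2 throughout.

As drawn, from left to right, this step is a [1,5]-sigmatropic hydrogen shift.

I fix the geometries now. The saddle point and the minima on both sides were optimised at B3LYP-D3(BJ)/def2-SVP. Every other level is a single point on those geometries. That leaves me three things to settle. How high is the barrier at the geometry's own level? What does each other level give for it? How far does each value stand from the first one?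

Unless the sentence names something else, read every energy as electronic energy at B3LYP-D3(BJ)/def2-SVP in the gas phase and every barrier as measured from the reactant at its lowest located minimum.

I begin at the start of my list: the step has a barrier that comes to 36.1 kcal/mol above the reactant at its lowest located minimum, in electronic energy at B3LYP-D3(BJ)/def2-SVP in the gas phase. Now I change the basis set alone, and I write down a barrier that comes to 36.5 kcal/mol above the reactant at its lowest located minimum, in electronic energy at B3LYP-D3(BJ)/def2-TZVP//B3LYP-D3(BJ)/def2-SVP in the gas phase. Next comes a new functional on the basis set I began with, and it brings a barrier that comes to 34.7 kcal/mol above the reactant at its lowest located minimum, in electronic energy at PBE0-D3(BJ)/def2-SVP//B3LYP-D3(BJ)/def2-SVP in the gas phase. Then I take a third functional with two basis sets. The first of them brings a barrier that comes to 39.9 kcal/mol above the reactant at its lowest located minimum, in electronic energy at M06-2X/6-31G(d)//B3LYP-D3(BJ)/def2-SVP in the gas phase. The second brings a barrier that comes to 39.3 kcal/mol above the reactant at its lowest located minimum, in electronic energy at M06-2X/def2-TZVP//B3LYP-D3(BJ)/def2-SVP in the gas phase. My final entry is a barrier that comes to 37.9 kcal/mol above the reactant at its lowest located minimum, in electronic energy at ωB97X-D/6-311+G(d,p)//B3LYP-D3(BJ)/def2-SVP in the gas phase.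

Now the other end of the step, the product `C=C/C(=C\CF)C(F)(F)F`, taken against the reactant `C/C=C(\C=C\F)C(F)(F)F`. I keep the same order. I start with a reaction energy that comes to 6.4 kcal/mol between the reactant and the product, each at its lowest located minimum, in electronic energy at B3LYP-D3(BJ)/def2-SVP in the gas phase. The change of basis set brings a reaction energy that comes to 4.9 kcal/mol between the reactant and the product, each at its lowest located minimum, in electronic energy at B3LYP-D3(BJ)/def2-TZVP//B3LYP-D3(BJ)/def2-SVP in the gas phase. The next functional brings a reaction energy that comes to 7.1 kcal/mol between the reactant and the product, each at its lowest located minimum, in electronic energy at PBE0-D3(BJ)/def2-SVP//B3LYP-D3(BJ)/def2-SVP in the gas phase. The third functional, on its first basis set, brings a reaction energy that comes to 6.1 kcal/mol between the reactant and the product, each at its lowest located minimum, in electronic energy at M06-2X/6-31G(d)//B3LYP-D3(BJ)/def2-SVP in the gas phase. On its second, I note a reaction energy that comes to 4.6 kcal/mol between the reactant and the product, each at its lowest located minimum, in electronic energy at M06-2X/def2-TZVP//B3LYP-D3(BJ)/def2-SVP in the gas phase. My final entry here is a reaction energy that comes to 4.7 kcal/mol between the reactant and the product, each at its lowest located minimum, in electronic energy at ωB97X-D/6-311+G(d,p)//B3LYP-D3(BJ)/def2-SVP in the gas phase.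

One question is still open. I set each barrier beside the one I began with, in the same order. For the basis set, in electronic energy in the gas phase, the change from B3LYP-D3(BJ)/def2-SVP to B3LYP-D3(BJ)/def2-TZVP//B3LYP-D3(BJ)/def2-SVP moves the barrier, counted from the reactant at its lowest located minimum, by 0.4 kcal/mol: the two values count as about the same. For the next functional, in electronic energy in the gas phase, the change from B3LYP-D3(BJ)/def2-SVP to PBE0-D3(BJ)/def2-SVP//B3LYP-D3(BJ)/def2-SVP lowers the barrier, counted from the reactant at its lowest located minimum, by 1.4 kcal/mol. Then the third functional, first basis set: in electronic energy in the gas phase, the change from B3LYP-D3(BJ)/def2-SVP to M06-2X/6-31G(d)//B3LYP-D3(BJ)/def2-SVP raises the barrier, counted from the reactant at its lowest located minimum, by 3.8 kcal/mol. Its second basis set is next: in electronic energy in the gas phase, the change from B3LYP-D3(BJ)/def2-SVP to M06-2X/def2-TZVP//B3LYP-D3(BJ)/def2-SVP raises the barrier, counted from the reactant at its lowest located minimum, by 3.2 kcal/mol. Final entry: in electronic energy in the gas phase, the change from B3LYP-D3(BJ)/def2-SVP to ωB97X-D/6-311+G(d,p)//B3LYP-D3(BJ)/def2-SVP raises the barrier, counted from the reactant at its lowest located minimum, by 1.8 kcal/mol.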